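`C[C@@H]1[N:6](C=O)[CH2:9]1`

The single change is the group on N6: a formyl group in `C[C@H]1[CH2:9][N:6]1C=O`, a methyl group in `C[C@H]1[CH2:9][N:6]1C`. Both molecules are three-membered rings of one nitrogen and two carbons, and both carry the same methyl group on the ring carbon that takes no part in the step. In each case H9 leaves the ring carbon C9 and ends on the ring nitrogen N6, as the labelled reaction of the formyl member displays: `C[C@@H]1[N:6](C=O)[CH2:9]1>>C[C@@H]1[NH+:6](C=O)[CH-:9]1`. The bond C9-H9 breaks and the bond N6-H9 forms. As drawn, the product bears a positive formal charge on N6 and a negative one on C9, which remain ring neighbours. The varied group therefore sits directly on an atom that receives a new bond, and one bond away from the atom that gives up its hydrogen. In the formyl member the reacting atoms form a ring of three atoms at the saddle point. What does the exchange of groups on N6 do to the height of the barrier? How long are the two bonds to H9 at each saddle point? Where does each step end in energy?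

An energy is needed at this point, and its convention comes with it: the level is ωB97M-V/def2-TZVP//B3LYP-D3(BJ)/def2-SVP in the gas phase and the energies are given in electronic energy, unless something else is named; a barrier is counted from the minimum at the reactant end of the path. For the barrier, the calculation finds that going from the methyl member to the formyl member raises the barrier in electronic energy above the minimum at the reactant end of the path at ωB97M-V/def2-TZVP//B3LYP-D3(BJ)/def2-SVP in the gas phase by 3.5 kcal/mol, from 66.3 kcal/mol to 69.8 kcal/mol.

The group stands on N6. The bond to ask about next is N6-H9, the one that this atom receives. The optimised saddle point of the formyl member has N6-H9 at 1.18 Å and C9-H9 at 1.41 Å at the transition state of the formyl member. The corresponding structure of the methyl member has N6-H9 at 1.15 Å and C9-H9 at 1.41 Å at the transition state of the methyl member. How far has each bond come in terms of bond order? For this question, bond orders are Wiberg bond orders in the IAO basis, at B3LYP-D3(BJ)/def2-SVP. On that scale, and for the bond at C9, the two members are about the same in the C9-H9 distance, the share of its change in bond order that N6-H9 has made and the share of its change in bond order that C9-H9 has made, all at the transition state.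

There remains the end point of the step, the charge-separated ring with H9 on nitrogen. As computed, the reaction energy in electronic energy between the minima at the two ends of the path at ωB97M-V/def2-TZVP//B3LYP-D3(BJ)/def2-SVP in the gas phase for the methyl member, 49.6 kcal/mol, is lower than that for the formyl member, 55.8 kcal/mol.

The barriers can also be taken at the level of the geometries themselves. There the formyl member has a barrier of 71.0 kcal/mol in electronic energy above the minimum at the reactant end of the path at B3LYP-D3(BJ)/def2-SVP in the gas phase for the formyl member. The methyl member has a barrier of 67.5 kcal/mol in electronic energy above the minimum at the reactant end of the path at B3LYP-D3(BJ)/def2-SVP in the gas phase for the methyl member.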